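`O=c1o[cH:3][cH:6][cH:5][cH:7]1.C1CC1[CH:2]=[CH2:1]>>O=C1O[C@@H:3]2[CH:6]=[CH:5][C@H:7]1[C@@H:2](C1CC1)[CH2:1]2`

`O=c1o[cH:3][cH:6][cH:5][cH:7]1.O=C(C(F)(F)F)[CH:2]=[CH2:1]>>O=C1O[C@@H:3]2[CH:6]=[CH:5][C@H:7]1[C@@H:2](C(=O)C(F)(F)F)[CH2:1]2`

Read from left to right, both reactions drawn here are of one class: each is a Diels-Alder reaction of a 2-pyrone with an alkene.

One group is swapped between the two drawings, and it stands on C2 of the alkene. The cyclopropyl member carries a three-membered carbon ring there, joined through one of its ring carbons. The trifluoroacetyl member carries a ketone carbonyl there, and that carbonyl carbon is bonded to a trifluoromethyl group. The rest of the drawing is the same in both.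

In each member the other molecule is the pyrone, a six-membered ring that holds one oxygen, with a ring carbonyl beside that oxygen. Its four remaining ring carbons, C3, C6, C5 and C7, form the diene: C3 is bonded to the ring oxygen and C7 to the carbonyl carbon. The alkene is C2-C1, with C1 a methylene end. Two bonds form, C7-C2 and C3-C1, and no bond breaks. C5-C6 rises to a double bond, while C7-C5, C6-C3 and C2-C1 each drop to a single bond. C2 gains a bond, so the changed group sits directly on a reacting atom.

Each product is a bridged lactone. Three bridges of two atoms each join C3 and C7: the ring oxygen with the carbonyl carbon, C5-C6, and C2-C1. The changed group stays on C2, which is bonded to the bridgehead C7.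

No structure is optimised anew for the other kind of energy: geometries and harmonic frequencies are those of B3LYP-D3(BJ)/def2-SVP; no lower barrier is named where the two lie within 1.0 kcal/mol; the level and the medium stay the same throughout: B3LYP-D3(BJ)/def2-SVP, in the gas phase; the two barriers have one kind of zero: the separated molecules; the free energies are for 298.15 K, each molecule taken as an ideal gas at 1 atm; the free energy, unlike the electronic energy, counts that two separate molecules give up free motion to reach one saddle point.

In electronic energy, the cyclopropyl member has a barrier of 16.4 kcal/mol and the trifluoroacetyl member one of 8.3 kcal/mol: the two lie 8.1 kcal/mol apart, and the trifluoroacetyl member has the lower barrier.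

In free energy the barrier is 31.0 kcal/mol for the cyclopropyl member and 23.7 kcal/mol for the trifluoroacetyl member: the trifluoroacetyl member has the lower one, by 7.3 kcal/mol.

Going from electronic energy to free energy, the barrier of the cyclopropyl member moves by +14.6 kcal/mol, that of the trifluoroacetyl member by +15.4 kcal/mol; the trifluoroacetyl member's barrier less the cyclopropyl member's makes a gap of -8.1 kcal/mol before the change and of -7.3 kcal/mol after, a move of 0.8 kcal/mol.

Across 178 counted pairs of 125 reactions in this class, the sizes of the moves have these medians: 15.0 kcal/mol for a barrier, 0.4 kcal/mol for a gap; for eight of ten gaps the move is 0.7 kcal/mol or less; 128 of the pairs have a gap that is called in electronic energy: in free energy the order is kept in 116 of these, turned round in 1 and too close to call in 11; the count holds this pair too.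

Where a further pair of the class comes in, what the gap is in electronic energy serves as the estimate in free energy, and 0.7 kcal/mol is what eight of ten keep within; a barrier by itself moves by 15.0 kcal/mol in the median, at least twice as far as a gap (0.4 kcal/mol); how true the harmonic treatment is lies outside these numbers.

This pair's gap moves by 0.8 kcal/mol, beyond the 0.7 kcal/mol that eight of ten keep; the order of the two holds, with the trifluoroacetyl member the lower in electronic energy as in free energy.

How often such an estimate holds was counted on some computed cases of the class; for further cases it may hold less often.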